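One bond has to be made and one has to be broken in `C[C:7](=O)[C@@:9]1(C)[CH:8]=[CH:5][C:6](c2ccc(Cl)cc2)=[CH:3]1>>C[C:7](=O)[C@H:3]1[C:9](C)=[CH:8][CH:5]=[C:6]1c1ccc(Cl)cc1`: C7-C3 forms and C7-C9 breaks. C7 is the carbonyl carbon of the acetyl group, joined to C9 in the reactant and to C3 in the product. Nothing enters and nothing leaves, so the two structures are isomers.

Where do these two ring atoms stand? The ring has five members on both sides of the arrow, and C3 and C9 are neighbours in it. The acetyl group therefore travels from one ring carbon to the adjacent one, and it arrives whole: C7 keeps its oxygen and its methyl group.

What does each ring atom carry? In the reactant C9 is the quaternary ring carbon, with the methyl group and the acetyl group on it and no ring double bond. C3 carries one hydrogen and is doubly bonded to C6, which carries the chlorophenyl group. In the product C3 is the saturated ring carbon, with its hydrogen and the acetyl group, while C9 has the methyl group alone. The stereocentre of the reactant is C9, and that of the product is C3.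

What must the double bonds do? C3 takes on a new single bond, so C3-C6 drops to a single bond. C9 needs a double bond to replace the bond it gives up, so C9-C8 rises to a double bond. C8 cannot keep two double bonds, so C5-C8 drops to a single bond, and C6-C5 rises to a double bond. The ring holds two double bonds on each side of the arrow, with their places exchanged.

How high is the saddle point between these two structures?

No structure was relaxed in a solvent: each number there rests on single points at the gas-phase geometries and is set against the gas phase; energies are electronic, at B3LYP-D3(BJ)/def2-SVP, the barrier counted from the minimum at the reactant end of the path; 0.5 kcal/mol or less counts as about the same.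

The calculation gives the shift of the acetyl group from C9 to C3 a barrier of 17.5 kcal/mol in the gas phase.

For acetonitrile, the conductor-like model raises the barrier by 0.8 kcal/mol; SMD raises it by 0.7 kcal/mol.

For toluene, the conductor-like model raises the barrier by 0.5 kcal/mol; SMD raises it by 0.3 kcal/mol: both count as about the same as in the gas phase.

Between the two solvents in the conductor-like model the barrier differs by 0.3 kcal/mol, which counts as about the same.

The charges are IAO charges.

The labelled atoms are the ring carbons C3, C5, C6, C8 and C9 and the carbonyl carbon C7; at them C7-C3 forms, C7-C9 breaks, C9-C8 and C6-C5 rise to double bonds, and C3-C6 and C5-C8 drop to single bonds.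

At the transition state the labelled atoms bear about as much charge, signs aside, as at the reactant end of the path.

In every 100 steps computed alike whose labelled atoms bear about as much charge, signs aside, at the transition state, acetonitrile in the conductor-like model lowers the barrier in 46, raises it in 18 and leaves it about the same in 36: this step belongs to the 18 with the higher barrier; in SMD acetonitrile raises this step's barrier.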